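How far along its path does the saddle point of this step lie, and does the step go with others of its kind?

Let us start from the drawing, `C/[N+:7]([O-:3])=[CH:5]/C#N.C[CH:9]=[S:1]>>C[N:7]1[O:3][C@@H:9](C)[S:1][C@H:5]1C#N`, and go through the labelled atoms one by one. In the left-hand molecule, N7 carries a methyl group and a formal positive charge. It is joined to O3, which carries a formal negative charge and no other group. N7 is also doubly bonded to C5, and C5 bears one hydrogen and the cyano group. The cyano group therefore sits directly on a reacting carbon, and the methyl group sits on the nitrogen next to that carbon. In the right-hand molecule, C9 is doubly bonded to S1. C9 bears one hydrogen and a methyl group, while S1 is bonded to C9 alone.

The step drawn here, read from left to right, is a 1,3-dipolar cycloaddition of a nitrone to a thiocarbonyl group.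

Now read across the arrow. Two bonds form. The new bond C5-S1 joins the carbon that bears the cyano group to the sulfur atom. The new bond O3-C9 joins the oxygen atom to the carbon that bears the methyl group. C5-N7 drops to a single bond, and S1-C9 drops to a single bond. N7-O3 is drawn as a single bond on both sides of the arrow, and the drawing alone tells us nothing of any change there. No atom pair loses its connection outright: every pair joined on the left is still joined on the right.

In the product, the chain N7, O3, C9, S1, C5 closes back on N7, and the formal charges are gone. Each group stays where it was: the methyl group on N7, the cyano group and a hydrogen on C5, the other methyl group and a hydrogen on C9. C5 and C9 are both drawn as stereocentres. At the saddle point the reacting atoms form a ring of five atoms, and the shape there is exo. The calculation followed the path from that saddle point down to both ends, and C5-S1 and O3-C9 are the two bonds to watch along it.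

How far a bond has come means the share that it has made of its change in Wiberg bond order between the path's two ends; energies are electronic, at B3LYP-D3(BJ)/def2-SVP, in the gas phase, counted from the complex of the two partners. The step has a barrier of 5.2 kcal/mol and a reaction energy of -15.0 kcal/mol. The saddle point has C5-S1 at 2.54 Å (bond order 0.29) and O3-C9 at 2.00 Å (bond order 0.39). At the saddle point the two forming bonds have come 35% of their way on the mean; its class, 32 steps computed alike, has a median of 34%, with eight of ten from 28% to 39%: this step lies inside that span. These steps split at their median reaction energy, -15.2 kcal/mol: the more downhill half has its saddle points at a median of 32%, the other half at 37%: in this class the bonds have come less far at the saddle points of the more downhill steps; this step is of the less downhill half. Beside two other classes computed alike, from the most downhill on, each with its median reaction energy and the median of how far the bonds have come at its saddle points: 169 steps of the kind a retro-Diels-Alder loss of carbon dioxide from the bicyclic adduct of a 2-pyrone and an alkyne: -53.1 kcal/mol, 39%; this step's own class, 32 steps: -15.2 kcal/mol, 34%; 344 steps of the kind a [1,7]-sigmatropic hydrogen shift: -0.8 kcal/mol, 50%. In this step's class the bonds have come within 6 points of the class's median in eight of ten or more of the steps: so much to allow for on a next step of the class; less far the more downhill that next step is.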